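I read a result like this the way I read any proposed step: the drawing comes first. The forecaster saw the structures, the bonds that change, the level and the medium, and it saw no number from the calculation. It had no transition state to look at, no energy and no distance.

The step on the page is `Cl/[CH:2]=[CH:3]/[CH:1]=[CH2:4].Clc1ccccc1[CH:7]=[O:9]>>Clc1ccccc1[C@H:7]1[C@H:2](Cl)[CH:3]=[CH:1][CH2:4][O:9]1`. The step drawn here, read from left to right, is a hetero-Diels-Alder reaction of a diene with a heterodienophile. Partner A is `[CH2:4]=[CH:1]/[CH:3]=[CH:2]/Cl`, which bears C1, C2, C3 and C4, and partner B is `[O:9]=[CH:7]c1ccccc1Cl`, which bears C7 and O9.

Here is what the drawing alone offers. C2 carries the chlorine of partner A. C7 is the aldehyde carbon of partner B, and the ring on C7 has a chlorine in the ortho position. The new bonds are C2-C7 and C4-O9, and they close a six-membered ring that contains O9. In the product C3-C1 is a double bond, while C2-C3, C1-C4 and C7-O9 are single bonds.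

The forecaster reasoned that the two partners were poorly matched. It judged a simple aldehyde to be a weak partner unless a Lewis acid or strong withdrawing groups activated it. The ortho chlorine was thought to withdraw only mildly and to stand awkwardly close to the reacting carbon. The chlorine on C2 was thought to take electron richness from the diene and to occupy the very carbon that must form the carbon-carbon bond. The forecaster concluded that these factors would raise the barrier over that of a bare diene with an activated carbonyl.

The forecaster then turned to the geometry. It expected the carbon-carbon bond to be the more developed of the two, since that bond formation should be the stronger driving interaction. The carbon-oxygen bond should trail and stay long. The chlorine on C2 and the ortho chlorine near C7 should also stretch C2-C7 somewhat. The forecaster pictured the whole structure as roughly midway between reactants and product, and so it called the transition state central.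

Now to the calculation: the level is ωB97M-V/def2-TZVP//B3LYP-D3(BJ)/def2-SVP in the gas phase, the energies are given in enthalpy and a barrier is counted from the separated molecules, unless something else is named. The path computed for this step runs through the exo saddle point, though the endo one is lower in energy. How high is the climb? A first figure is a barrier of 21.1 kcal/mol above the separated molecules, in electronic energy at B3LYP-D3(BJ)/def2-SVP in the gas phase. For the step as counted here, the calculation arrives at a barrier of 28.1 kcal/mol above the separated molecules, in enthalpy at ωB97M-V/def2-TZVP//B3LYP-D3(BJ)/def2-SVP in the gas phase. The blind forecast of 32.0 kcal/mol for the barrier in enthalpy above the separated molecules at ωB97M-V/def2-TZVP//B3LYP-D3(BJ)/def2-SVP in the gas phase turned out 3.9 kcal/mol too high.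

The two ends of the step are separated by a reaction energy that comes to -21.9 kcal/mol between the separate, relaxed molecules of the two sides, in enthalpy at ωB97M-V/def2-TZVP//B3LYP-D3(BJ)/def2-SVP in the gas phase.

Next come the distances, starting from the finished ring. The product has a C2-C7 distance of 1.54 Å at the product end of the path and a C4-O9 distance of 1.41 Å. At the saddle point the optimised structure has a C2-C7 distance of 2.18 Å at the transition state. The forecast of 2.12 Å for C2-C7 turned out 0.06 Å too short, which counts as a hit. The carbon-oxygen bond shows a C4-O9 distance of 1.88 Å. The forecast of 2.38 Å for C4-O9 turned out 0.50 Å too long.

What does each partner pay to reach that shape? The electronic distortion energy of partner B at B3LYP-D3(BJ)/def2-SVP in the gas phase, 10.3 kcal/mol, is smaller than that of partner A, 28.3 kcal/mol. Set against that cost is an electronic interaction energy of -17.6 kcal/mol between the two distorted partners at the transition state at B3LYP-D3(BJ)/def2-SVP in the gas phase.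

The orbitals of the separate molecules tell us which way electrons can flow: the gap from the HOMO of partner A to the LUMO of partner B at B3LYP-D3(BJ)/def2-SVP, 4.3 eV, is smaller than the gap from the HOMO of partner B to the LUMO of partner A at B3LYP-D3(BJ)/def2-SVP, 6.0 eV. Bond orders are Wiberg bond orders in the IAO basis and charges are IAO charges, at B3LYP-D3(BJ)/def2-SVP. Partner A has given up 0.16 e of charge at the transition state, and partner B has taken up 0.16 e of charge at the transition state.

Last comes the look of the transition state. Along the path the bonds change in one stage. The bond order of C2-C7 at the transition state, 0.38, is smaller than that of C4-O9, 0.47. Around the ring, the saddle point has a bond order of 1.46 for C3-C1 at the transition state, a bond order of 1.38 for C2-C3 and a bond order of 1.37 for C1-C4. The aldehyde bond stands at a bond order of 1.39 for C7-O9. How far have the new bonds come? C2-C7 has made 39% of its change in bond order, and C4-O9 has made 48% of its change in bond order. The forecast that the carbon-carbon bond would be the more developed of the two does not hold: C4-O9 is ahead. On average the two forming bonds stand at 44% of their change in bond order. The blind forecast that the transition state would be central holds: the saddle point is central.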